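Working note on this step, as drawn: `CC(=O)[N-:5]/[N+:6](C)=[N:9]/C(F)(F)F.C[CH:4]=[CH2:8]>>CC(=O)[N:5]1[N:6](C)[N:9](C(F)(F)F)[CH2:8][C@@H:4]1C`. Bonds to make: N9-C8 and N5-C4. No bond is marked as breaking outright, but N9-N6 drops to a single bond and C8-C4 drops to a single bond.

The step drawn here, read from left to right, is a 1,3-dipolar cycloaddition of an azimine to an alkene.

Partner A is `CC(=O)[N-:5]/[N+:6](C)=[N:9]/C(F)(F)F`, which bears N5, N6 and N9, and partner B is `[CH2:8]=[CH:4]C`, which bears C4 and C8.

Now the groups on the reacting atoms. N5 has the formal negative charge and an acetyl group, N6 has the formal positive charge and a methyl group, and N9 has a trifluoromethyl group. On partner B, C4 bears the methyl group and C8 is the methylene end. N5 ends up bonded to C4 and N9 to C8, so the ring that closes has five atoms: N5, N6, N9, C8 and C4.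

Open: how long are the two new bonds at the saddle point? At that point the reacting atoms form a ring of five atoms, in the endo arrangement. The optimised structure has 2.11 Å for N9-C8 and 2.18 Å for N5-C4 at the transition state. For comparison, the closed ring has N9-C8 measuring 1.46 Å at the product end of the path and N5-C4 measuring 1.48 Å.

Next question: does one new bond run ahead of the other? For what comes next, by bond order is meant the Wiberg bond order in the IAO basis, by charge the IAO charge, at B3LYP-D3(BJ)/def2-SVP. The saddle point shows an N9-C8 bond order of 0.39 at the transition state and an N5-C4 bond order of 0.34. Then the progress: N9-C8 has made 39% of its change in bond order, and N5-C4 has made 35% of its change in bond order. At the transition state, N9-C8 and N5-C4 are about equally far along, with a synchronicity of 0.94 at the transition state.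

And the bonds already present in the partners? Here the saddle point has an N9-N6 bond order of 1.28 at the transition state, a C8-C4 bond order of 1.48 and an N5-N6 bond order of 1.25.

Where does this structure lie on the path? The transition state is early, and along the path the bonds change in one stage.

Which partner gives electrons? On the orbitals, the gap from the HOMO of partner B to the LUMO of partner A at B3LYP-D3(BJ)/def2-SVP, 3.9 eV, is smaller than the gap from the HOMO of partner A to the LUMO of partner B at B3LYP-D3(BJ)/def2-SVP, 7.8 eV. On the charges, partner B has given up 0.12 e of charge at the transition state, and partner A has taken up 0.12 e of charge at the transition state.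

How high is the climb, and where does the step end? To fix the convention, unless something else is named, an energy here is an electronic energy at ωB97M-V/def2-TZVP on geometries from B3LYP-D3(BJ)/def2-SVP in the gas phase, and a barrier is counted from the separated molecules. The calculation gives a barrier of 12.8 kcal/mol in electronic energy above the separated molecules at ωB97M-V/def2-TZVP//B3LYP-D3(BJ)/def2-SVP in the gas phase. For the end of the step, the computed value is a reaction energy in electronic energy between the separate, relaxed molecules of the two sides at ωB97M-V/def2-TZVP//B3LYP-D3(BJ)/def2-SVP in the gas phase that comes to -51.9 kcal/mol.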